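The reactant `COC[C@H]1[C@H](C(=O)OC)[C@H:2]2[CH:1]=[CH:3][C@@H:5]1[C:4](=O)[O:8]2` is a bridged bicyclic lactone. C2 carries the ring oxygen O8 and stands next to the ring carbon that bears the methyl ester group. C5 carries the lactone carbonyl carbon C4 and stands next to the ring carbon that bears the methoxymethyl group. Those two substituted carbons are bonded to each other. C1 and C3 share the one carbon-carbon double bond of the molecule, with C1 joined to C2 and C3 joined to C5. Three bridges of two atoms each thus link C2 and C5: the alkene carbons C1 and C3, the two substituted carbons, and the lactone unit of O8 and C4. Any two of these bridges close a six-membered ring with C2 and C5. Each of C1, C2, C3 and C5 bears one hydrogen.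

The step as drawn is `COC[C@H]1[C@H](C(=O)OC)[C@H:2]2[CH:1]=[CH:3][C@@H:5]1[C:4](=O)[O:8]2>>O=[C:4]=[O:8].COC[C@H]1[C@H](C(=O)OC)[CH:2]=[CH:1][CH:3]=[CH:5]1`. Read from left to right, the lactone bridge leaves as carbon dioxide, and no hydrogen changes place. C5-C4 and C2-O8 break in the same step. O8-C4 rises to a double bond, which gives C4 its two carbon-oxygen double bonds in the released molecule. In the remaining carbocycle, C1-C2 and C5-C3 rise to double bonds, and C3-C1 drops to a single bond. The product ring therefore holds a conjugated diene that runs through C2, C1, C3 and C5. C2 and C5 are stereocentres in the reactant and alkene carbons in the product, whereas the two substituted carbons remain stereocentres. The methyl ester and methoxymethyl groups stay on those carbons, and no bond within them changes.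

No structure was relaxed in a solvent: each number there rests on single points at the gas-phase geometries and is set against the gas phase; energies are electronic, at B3LYP-D3(BJ)/def2-SVP, the barrier counted from the minimum at the reactant end of the path; 0.5 kcal/mol or less counts as about the same. For the loss of carbon dioxide from the bicyclic lactone, the calculation gives a barrier of 30.4 kcal/mol in the gas phase. For acetonitrile, the conductor-like model lowers the barrier by 2.5 kcal/mol; SMD lowers it by 2.2 kcal/mol. For toluene, the conductor-like model lowers the barrier by 1.3 kcal/mol; SMD lowers it by 1.0 kcal/mol. Of the two solvents in the conductor-like model, acetonitrile gives the lower barrier, by 1.2 kcal/mol. By charge is meant the IAO charge. The labelled atoms are, as drawn, the ring carbons C1, C2, C3 and C5, the carbonyl carbon C4 and the ring oxygen O8; at them C5-C4 and C2-O8 break, C5-C3, C1-C2 and O8-C4 rise to double bonds, and C3-C1 drops to a single bond. At the transition state the labelled atoms bear about as much charge, signs aside, as at the reactant end of the path. Take 100 steps computed alike whose labelled atoms bear about as much charge, signs aside, at the transition state: acetonitrile in the conductor-like model lowers the barrier in 47 of them, leaves it about the same in 35 and raises it in 18; this step is among the 47 with the lower barrier; in SMD acetonitrile lowers this step's barrier.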